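I begin with the bonds to make and to break, and I read them off the drawn step: `C[C:3]1=[CH:2]C[CH:4]=[CH:8]1.FC[CH:1]=[O:5]>>C[C:3]1=[CH:8][C@@H:4]2C[C@H:2]1[C@H:1](CF)[O:5]2`. Two bonds form, C2-C1 and C4-O5. I check the atoms. C2 and C4 are the ends of the diene `C[C:3]1=[CH:2]C[CH:4]=[CH:8]1`, a five-membered carbon ring with its methyl group on C3. C1 and O5 are the two ends of the carbonyl group of `[O:5]=[CH:1]CF`, and C1 carries the fluoromethyl group. Three drawn double bonds change. C2-C3 drops to a single bond. C8-C4 drops to a single bond. C1-O5 drops to a single bond. C3-C8 rises to a double bond.

As drawn, from left to right, this step is a hetero-Diels-Alder reaction of a diene with a heterodienophile.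

Now the saddle point. In the calculation the reacting atoms form a ring of six atoms there, C2, C3, C8, C4, O5 and C1, and the shape is endo. That structure and the minima on both sides were optimised at B3LYP-D3(BJ)/def2-SVP, and every other level is a single point on those geometries.

How high is this saddle point? What do the other levels give on the same structures? I fix the convention: unless something else is named, an energy here is an electronic energy at B3LYP-D3(BJ)/def2-SVP in the gas phase and a barrier is counted from the separated molecules. I start from a barrier of 9.6 kcal/mol in electronic energy above the separated molecules at B3LYP-D3(BJ)/def2-SVP in the gas phase. The next single point brings a barrier of 15.1 kcal/mol in electronic energy above the separated molecules at M06-2X/def2-TZVP//B3LYP-D3(BJ)/def2-SVP in the gas phase. The remaining single point brings a barrier of 7.0 kcal/mol in electronic energy above the separated molecules at PBE0-D3(BJ)/def2-SVP//B3LYP-D3(BJ)/def2-SVP in the gas phase.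

And the energy of the whole step, from one side to the other? I write down a -15.4 kcal/mol reaction energy in electronic energy between the separate, relaxed molecules of the two sides at B3LYP-D3(BJ)/def2-SVP in the gas phase. I add a -15.7 kcal/mol reaction energy in electronic energy between the separate, relaxed molecules of the two sides at M06-2X/def2-TZVP//B3LYP-D3(BJ)/def2-SVP in the gas phase to my notes. Then comes a -23.5 kcal/mol reaction energy in electronic energy between the separate, relaxed molecules of the two sides at PBE0-D3(BJ)/def2-SVP//B3LYP-D3(BJ)/def2-SVP in the gas phase.

How far does each barrier stand from the one at the level of the geometry? I take the single points in the same order, one at a time. In electronic energy in the gas phase, the change from B3LYP-D3(BJ)/def2-SVP to M06-2X/def2-TZVP//B3LYP-D3(BJ)/def2-SVP raises the barrier, counted from the separated molecules, by 5.5 kcal/mol. I note that and turn to the remaining single point. For that one, in electronic energy in the gas phase, the change from B3LYP-D3(BJ)/def2-SVP to PBE0-D3(BJ)/def2-SVP//B3LYP-D3(BJ)/def2-SVP lowers the barrier, counted from the separated molecules, by 2.6 kcal/mol.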